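`COC(=O)C[N-:8]/[N+:4](C)=[N:6]/C.C[CH:3]=[CH2:9]>>COC(=O)C[N:8]1[N:4](C)[N:6](C)[CH2:9][C@@H:3]1C`

`C/[N:6]=[N+:4](\C)[N-:8]C(=O)C(F)(F)F.C[CH:3]=[CH2:9]>>C[N:6]1[N:4](C)[N:8](C(=O)C(F)(F)F)[C@@H:3](C)[CH2:9]1`

One class holds both reactions shown: taken from left to right as drawn, either one is a 1,3-dipolar cycloaddition of an azimine to an alkene.

Both reactions start from the same two-part setup. The (methoxycarbonyl)methyl member and the trifluoroacetyl member each have the same alkene on the left-hand side, with C3 carrying a methyl group and C9 as the methylene end. Beside it stands an azimine, a chain of three nitrogens, N6, N4 and N8, in which N6 and N4 each carry a methyl group. On the left, N4 has a formal plus charge and N8 a formal minus charge. On the right stands one molecule in each case, a neutral five-membered ring of N8, N4, N6, C9 and C3. The right-hand side has two bonds that the left-hand side lacks: N6-C9 forms, and N8-C3 forms. No bond is broken outright; N6-N4 drops to a single bond, and C9-C3 drops to a single bond. The one group that changes from member to member stands on N8, directly on an atom whose bonds change, on both sides of the arrow. In the (methoxycarbonyl)methyl member, N8 holds a methylene carrying a methyl ester; in the trifluoroacetyl member, N8 holds a carbonyl carbon carrying a trifluoromethyl group.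

A reaction energy is, for both members, the difference between the separate, relaxed molecules of the two sides, left-hand side subtracted from right-hand side; what is compared throughout is the electronic reaction energy in the gas phase; the structures of reactants and products were optimised once, at B3LYP-D3(BJ)/def2-SVP, and both levels use them; reaction energies are ranked with their signs, the more negative being the lower, and not ranked at 1.0 kcal/mol or less apart.

Taken at B3LYP-D3(BJ)/def2-SVP, the reaction energy is -32.5 kcal/mol in the (methoxycarbonyl)methyl member's case and -49.9 kcal/mol in the trifluoroacetyl member's: the trifluoroacetyl member is lower in reaction energy by 17.4 kcal/mol.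

The reaction energies at B3LYP-D3(BJ)/def2-TZVP are -23.5 kcal/mol (the (methoxycarbonyl)methyl member) and -39.1 kcal/mol (the trifluoroacetyl member): a difference of 15.6 kcal/mol, and the trifluoroacetyl member lies lower.

Subtracting the (methoxycarbonyl)methyl member's reaction energy from the trifluoroacetyl member's gives the energy of a formal exchange: the trifluoroacetyl member's reaction forwards, the (methoxycarbonyl)methyl member's backwards.

The step from B3LYP-D3(BJ)/def2-SVP to B3LYP-D3(BJ)/def2-TZVP changes the reaction energy of the (methoxycarbonyl)methyl member by +9.0 kcal/mol and that of the trifluoroacetyl member by +10.8 kcal/mol; the difference between the two changes by 1.8 kcal/mol, from -17.4 kcal/mol to -15.6 kcal/mol.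

For this class the count runs over 300 pairs, which draw on 222 reactions: a pair's difference changes by a median of 0.6 kcal/mol, against 10.1 kcal/mol for a reaction energy alone, both as sizes; in eight pairs out of ten the change is 1.4 kcal/mol or less; a lower member is named at B3LYP-D3(BJ)/def2-SVP in 235 pairs; at B3LYP-D3(BJ)/def2-TZVP that member stays lower in 212, gives way in 1, and the call is too close in 22; the pairs counted for the class include this pair.

For a pair of the class that was not counted, estimate the difference at B3LYP-D3(BJ)/def2-TZVP by the one at B3LYP-D3(BJ)/def2-SVP; eight times out of ten the two lie within 1.4 kcal/mol; the lower member stays the lower in 212 of 235 pairs that can be ranked; one reaction energy alone shifts by 10.1 kcal/mol in the median, at least double the 0.6 kcal/mol of a difference; agreement between the two settings is counted; the accuracy of either level is a separate matter.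

This pair's own difference changes by 1.8 kcal/mol between the two settings, outside the rule's 1.4 kcal/mol; the trifluoroacetyl member stays the lower member, at B3LYP-D3(BJ)/def2-SVP and at B3LYP-D3(BJ)/def2-TZVP.

How often such an estimate holds was counted on some computed cases of the class; for further cases it may hold less often.

On the same geometries the more reliable ωB97M-V/def2-TZVP gives reaction energies of -34.0 kcal/mol for the (methoxycarbonyl)methyl member and -50.6 kcal/mol for the trifluoroacetyl member.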